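The forecaster could see the drawn structures of both sides, the list of bonds that change, the method and the medium, and the questions asked. It could see no energy, no length and no bond order from the calculation. The reaction as drawn is `CC[C:7]1=[CH:8][CH:5]=[CH:3]C1.[CH2:6]=[CH2:1]>>CC[C@:7]12C[C@H:3]([CH:5]=[CH:8]1)[CH2:1][CH2:6]2`, and partner A is `CC[C:7]1=[CH:8][CH:5]=[CH:3]C1`, which bears C3, C5, C7 and C8, and partner B is `[CH2:6]=[CH2:1]`, which bears C1 and C6. Partner A is a five-membered carbon ring that holds two conjugated double bonds, C7-C8 and C5-C3, joined through C8-C5. C7 carries an ethyl group, whereas C3 carries only a hydrogen atom. Partner B is a two-carbon alkene that bears nothing but hydrogen atoms. In the product, C7-C6 and C3-C1 are new bonds, and a two-carbon bridge made of C6 and C1 spans the old ring. C7-C8 drops to a single bond and C5-C3 drops to a single bond. C8-C5 rises to a double bond, and C6-C1 drops to a single bond. The reacting atoms C7, C8, C5, C3, C1 and C6 close a ring of six atoms at the transition state.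

From these structures the forecaster reasoned toward four quantities. The forecaster thought that the plain alkene, having no group to assist it, should face a fairly high barrier for a cycloaddition of this type. It reasoned that the ring of partner A already fixes the two double bonds in the arrangement needed for reaction, which should bring the electronic barrier down relative to an open-chain counterpart. The ethyl group on C7 was expected to act as a weak donor that would trim the barrier a little, and the forecaster thought that its size at the forming bond would cancel that gain. For the geometry, the forecaster argued that the new bond at the unsubstituted terminus C3 should be the shorter and more advanced of the two. The bond at the ethyl-bearing C7 was expected to be the longer one, because the ethyl group would repel the approaching carbon of partner B. The forecaster assumed that the difference between the two lengths would stay small, since partner B is symmetric and any electronic bias should be slight. On the position of the transition state, the forecaster reasoned that the new bonds should still be long against their final values. It thought that both partners would keep much of their double-bond character. It expected a strong release of electronic energy, which should push the transition state toward the reactant side.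

The geometry of the optimised saddle point comes first. At the ethyl-bearing terminus the calculation finds C7-C6 measuring 2.25 Å at the transition state, against C7-C6 measuring 1.57 Å at the product end of the path. The blind forecast of 2.34 Å for C7-C6 at the transition state came out 0.09 Å too long, which counts as a hit. At the other terminus the saddle point has C3-C1 measuring 2.22 Å, and the same contact ends as C3-C1 measuring 1.56 Å at the product end of the path. On this second distance, the blind forecast of 2.22 Å for C3-C1 at the transition state came out exactly right, which counts as a hit. The structure is characterised by a single imaginary frequency of 478i cm-1.

The next question is how far the electronic reorganisation has gone at this point. For what comes now, the bond orders are of Wiberg's kind, in the IAO basis and the charges are IAO charges, at B3LYP-D3(BJ)/def2-SVP. Among the two new bonds, the bond order of C7-C6 at the transition state, 0.35, and that of C3-C1, 0.38, are about the same. In terms of progress, C7-C6 has made 37% of its change in bond order at the transition state, and C3-C1 has made 39% of its change in bond order. Within the old diene unit the analysis assigns a bond order of 1.42 for C7-C8, a bond order of 1.42 for C8-C5 and a bond order of 1.44 for C5-C3, while partner B keeps a bond order of 1.54 for C6-C1. Over all six changing bonds the result is a synchronicity of 0.97 at the transition state. As to charge moved between the molecules, partner A has given up 0.05 e of charge at the transition state. Averaged over the pair, the two forming bonds have made 38% of their change in bond order on average at the transition state. Where the saddle point lies along the path: the blind forecast that the transition state would be early holds: the transition state is early.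

The energies remain. As a convention, unless something else is named, an energy here is an electronic energy at ωB97M-V/def2-TZVP on geometries from B3LYP-D3(BJ)/def2-SVP in the gas phase, and a barrier is counted from the separated molecules. The overall change is a reaction energy in electronic energy between the separate, relaxed molecules of the two sides at ωB97M-V/def2-TZVP//B3LYP-D3(BJ)/def2-SVP in the gas phase that comes to -30.6 kcal/mol. The climb to the saddle point comes out as a barrier of 18.5 kcal/mol in electronic energy above the separated molecules at ωB97M-V/def2-TZVP//B3LYP-D3(BJ)/def2-SVP in the gas phase. The blind forecast of 20.5 kcal/mol for the barrier in electronic energy above the separated molecules at ωB97M-V/def2-TZVP//B3LYP-D3(BJ)/def2-SVP in the gas phase came out 2.0 kcal/mol too high, which counts as a hit.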